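In the step `C[C@@H:3](C(F)(F)F)[CH2:7][N+:9](C)(C)[O-:1]>>C[C:3](C(F)(F)F)=[CH2:7].C[N:9](C)[OH:1]`, which bonds have to be made and broken, and what does each side consist of?

The step drawn here, read from left to right, is a Cope elimination.

H3-O1 has to be made, and H3-C3 and C7-N9 have to be broken. These atoms lie along one chain in the reactant `C[C@H:3]([CH2:7][N+:9](C)(C)[O-:1])C(F)(F)F`: O1 is bound to N9, N9 to C7, C7 to C3 and C3 to H3, so the new partner of the hydrogen and its old one stand at the two ends of that chain. The reactant is one molecule, a tertiary amine oxide, with two formal charges, plus on N9 and minus on O1. N9 bears two methyl groups beside C7 and O1. C3 is a stereocentre, and beside H3 and C7 it bears a methyl group and a trifluoromethyl group. The product side holds two molecules. One is the alkene `[CH2:7]=[C:3](C)C(F)(F)F`, in which C3-C7 rises to a double bond and C7 is a methylene end; C3 is no longer a stereocentre. The other is the hydroxylamine `C[N:9](C)[OH:1]`, in which the former H3 is bound to O1 and both N9 and O1 are uncharged.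

Both reaction energies are taken between the separate, relaxed molecules of the two sides, the reactant side's energy being taken off the product side's; energies, geometries and harmonic frequencies alike come from B3LYP-D3(BJ)/def2-SVP, gas phase; the class is one in which one molecule becomes two. A correction of -4.0 kcal/mol leads from this step's reaction energy of 7.2 kcal/mol in electronic energy to 3.2 kcal/mol with zero-point energy. Every vibration keeps some energy even at absolute zero, its zero-point energy; two molecules made from one have fewer vibrations together than the one had. For the 8,144 computed steps of whatever class in which one molecule becomes two, the largest with 24 non-hydrogen atoms, the median correction is -3.8 kcal/mol, four in five from -5.0 kcal/mol to -2.4 kcal/mol; for a step whose class is not counted, that gives: electronic reaction energy less 3.8 kcal/mol, margin 1.4 kcal/mol. The 66 steps counted for this class have their median correction at -4.0 kcal/mol, and four in five of the corrections lie between -4.3 kcal/mol and -3.6 kcal/mol; this step lies inside that range. On a further step of the class the estimate of the reaction energy with zero-point energy is its electronic reaction energy less 4.0 kcal/mol, give or take 0.4 kcal/mol, that range's farthest reach from its median; the two margins come from how far the corrections scatter; the error of the level itself is in neither. On this step the coarser rule gives 3.4 kcal/mol against 3.2 kcal/mol computed: 0.2 kcal/mol apart, inside the coarser rule's margin of 1.4 kcal/mol. The class's rule on this step: 7.2 kcal/mol less 4.0 kcal/mol gives 3.2 kcal/mol, which is the computed value to the tenth; the nearer estimate is the class's.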